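`C[CH:3]([NH2:7])[C:2](C)(N)[C:8](=O)O`

Which bonds have to be made and broken among C2, C3, C8 and N7? Read them from the drawing: `C[CH:3]([NH2:7])[C:2](C)(N)[C:8](=O)O>>C/[CH:3]=[C:2](\C)N.O=[C:8](O)[NH2:7]`. The steps of one class all share one pattern of changing bonds between the same elements; in this step a carbon-nitrogen bond forms, a carbon-carbon bond breaks, a carbon-nitrogen bond breaks and a carbon-carbon single bond becomes a double bond; the members are steps that start from one molecule, taken from two public data sets and computed anew. In the steps of one class the same bonds change and the same ones share an atom; the members have at most 10 non-hydrogen atoms.

Look at the reactant: one amino acid on a chain of four carbons, with a second amino group on the neighbouring carbon. C2 bears a methyl group, an amino group, C3 and the carboxyl carbon C8. C3 bears one hydrogen, a methyl group and the amino nitrogen N7. Which atom changes partners? N7 does: C3-N7 breaks and the new bond C8-N7 forms, so this amino group ends up on the carboxyl carbon. And what becomes of C8 and its old neighbour? C2-C8 breaks, and C2-C3 rises to a double bond. At the saddle point the reacting atoms C2, C3, N7 and C8 form a ring of four atoms. What do you have at the end? Two molecules. One is an alkene with an amino group and a methyl group on C2, and a methyl group and a hydrogen on C3. The other is carbamic acid, where C8 bears N7, a carbonyl oxygen and a hydroxyl group.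

In this class one molecule passes through the saddle point; level, geometries and harmonic frequencies: B3LYP-D3(BJ)/def2-SVP, gas phase; both barriers count from the minimum at the reactant end of the path. At absolute zero the vibrations still hold energy, the zero-point energy; its change up to the saddle point corrects the electronic barrier. The electronic barrier of this step, 62.1 kcal/mol, becomes 59.3 kcal/mol with zero-point energy: the correction amounts to -2.8 kcal/mol. Over 387 counted steps of the class: a median correction of -2.6 kcal/mol, -3.4 kcal/mol to -1.6 kcal/mol for four in five; this step's correction lies inside that range. With only the electronic barrier of a further step in hand: take off 2.6 kcal/mol, keep 1.0 kcal/mol as margin; at least four of five counted steps lay inside. Applied here the rule yields 59.5 kcal/mol, the calculation 59.3 kcal/mol; that leaves 0.2 kcal/mol, which is inside the margin.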